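Notes on one step, reading the drawing first: `O=[N+]([O-])[C:7](COC/[CH:6]=[CH:1]/[CH:9]=[CH2:8])=[CH2:5]>>O=[N+]([O-])[C@@:7]12COC[C@H:6]1[CH:1]=[CH:9][CH2:8][CH2:5]2`. The nitro group sits on C7, and C7 also carries a double bond to the terminal C5. A tether of methylene, ether oxygen and methylene links C7 to C6. C6 is one end of the four-carbon chain C6, C1, C9, C8, with double bonds at C1-C6 and C8-C9.

As drawn, from left to right, this step is an intramolecular Diels-Alder reaction.

Two bonds form: C8-C5 and C6-C7. C1-C6, C8-C9 and C5-C7 each drop to a single bond, and C9-C1 rises to a double bond. The product is drawn with a six-membered ring fused to a five-membered ring holding the oxygen. The transition state here is trans.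

The forecaster reasoned that the nitro group should bring the barrier well below that of an unactivated alkene. It thought the short tether should preorganize the two partners. The forecaster argued that the trans fusion should make the tether span the forming bond less easily than the cis alternative. It judged that the quaternary nitro-bearing carbon would add a further cost. The forecaster concluded that the barrier should sit somewhat above that of a simple activated intermolecular counterpart. For the overall energy, the forecaster reasoned that trading two pi bonds for two sigma bonds should be strongly downhill. It expected the bicyclic skeleton with its trans fusion and quaternary centre to take back part of that gain, and it expected the lost conjugation between nitro group and alkene to do the same.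

Now the height of the climb. What follows is electronic energy at ωB97M-V/def2-TZVP on geometries from B3LYP-D3(BJ)/def2-SVP in the gas phase, with each barrier counted from the reactant at its lowest located minimum, wherever nothing else is named. The trans saddle point sits at a 22.0 kcal/mol barrier at ωB97M-V/def2-TZVP//B3LYP-D3(BJ)/def2-SVP in the gas phase, in electronic energy, above the reactant at its lowest located minimum. The blind forecast of 21.0 kcal/mol for the barrier in electronic energy above the reactant at its lowest located minimum at ωB97M-V/def2-TZVP//B3LYP-D3(BJ)/def2-SVP in the gas phase was 1.0 kcal/mol too low, which counts as a hit.

The same structures can be rescored. Keeping the structures of the saddle point and of the minima on both sides as B3LYP-D3(BJ)/def2-SVP gave them, the barrier in electronic energy above the reactant at its lowest located minimum in the gas phase is 17.2 kcal/mol at B3LYP-D3(BJ)/def2-SVP, 24.7 kcal/mol at B3LYP/6-31G(d), 18.8 kcal/mol at M06-2X/6-31G(d), 17.4 kcal/mol at PBE0-D3(BJ)/def2-TZVP and 22.0 kcal/mol at ωB97M-V/def2-TZVP. Each can be held against the level that made the geometries. Going from B3LYP-D3(BJ)/def2-SVP to B3LYP/6-31G(d)//B3LYP-D3(BJ)/def2-SVP, in electronic energy in the gas phase, raises the barrier, counted from the reactant at its lowest located minimum, by 7.5 kcal/mol. Next, going from B3LYP-D3(BJ)/def2-SVP to M06-2X/6-31G(d)//B3LYP-D3(BJ)/def2-SVP, in electronic energy in the gas phase, raises the barrier, counted from the reactant at its lowest located minimum, by 1.6 kcal/mol. Third, going from B3LYP-D3(BJ)/def2-SVP to PBE0-D3(BJ)/def2-TZVP//B3LYP-D3(BJ)/def2-SVP, in electronic energy in the gas phase, moves the barrier, counted from the reactant at its lowest located minimum, by 0.2 kcal/mol: the two values count as about the same.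

Continuum media come last. The barrier, counted from the reactant at its lowest located minimum, falls by 1.6 kcal/mol on the way from the gas phase into a conductor-like polarizable continuum model of acetonitrile, at B3LYP-D3(BJ)/def2-SVP, in electronic energy. With the second model of that solvent, the barrier, counted from the reactant at its lowest located minimum, falls by 1.7 kcal/mol on the way from the gas phase into the SMD (solvation model based on density) continuum model of acetonitrile, at B3LYP-D3(BJ)/def2-SVP, in electronic energy. Then the other solvent: the barrier, counted from the reactant at its lowest located minimum, moves by 0.8 kcal/mol on the way from the gas phase into a conductor-like polarizable continuum model of toluene, at B3LYP-D3(BJ)/def2-SVP, in electronic energy: the two values count as about the same. With its second model, the barrier, counted from the reactant at its lowest located minimum, moves by 0.4 kcal/mol on the way from the gas phase into the SMD (solvation model based on density) continuum model of toluene, at B3LYP-D3(BJ)/def2-SVP, in electronic energy: the two values count as about the same.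

Where does the step lead? The path ends with a reaction energy of -38.7 kcal/mol at ωB97M-V/def2-TZVP//B3LYP-D3(BJ)/def2-SVP in the gas phase, in electronic energy, between the minima at the two ends of the path. The step also shows a reaction energy of -35.9 kcal/mol at ωB97M-V/def2-TZVP//B3LYP-D3(BJ)/def2-SVP in the gas phase, in electronic energy, between the reactant and the product, each at its lowest located minimum. The geometries' own level has a reaction energy of -35.2 kcal/mol at B3LYP-D3(BJ)/def2-SVP in the gas phase, in electronic energy, between the minima at the two ends of the path. The blind forecast of -32.0 kcal/mol for the reaction energy in electronic energy between the reactant and the product, each at its lowest located minimum at ωB97M-V/def2-TZVP//B3LYP-D3(BJ)/def2-SVP in the gas phase was 3.9 kcal/mol too high.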